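Take only what the drawing guarantees. The cyanomethyl member is drawn as `C/[C:4](C1OCCO1)=[S+:5]\[O-:7].N#CC[C:6]#[CH:3]>>C[C@:4]1(C2OCCO2)[S:5][O:7][CH:3]=[C:6]1CC#N`. One partner, `C/[C:4](=[S+:5]\[O-:7])C1OCCO1`, serves both members: its C4 bears a methyl group and the dioxolane ring, and S5 joins C4 to O7. The other partner is an alkyne with a hydrogen on C3. In `[CH:3]#[C:6]CC#N` the cyanomethyl group sits on C6, and in `[CH:3]#[C:6]C(F)(F)F` the trifluoromethyl group sits on that same atom. Two bonds form: C4-C6 and O7-C3. The varied group stands directly on an atom that gains a bond, and C3 lies one atom further off.

Does a swap at C6 touch the barrier at all? Does any effect show at C6 alone, or at C3 as well? Those answers need energies. For what comes next, the level is ωB97M-V/def2-TZVP//B3LYP-D3(BJ)/def2-SVP in the gas phase, the energies are given in electronic energy and a barrier is counted from the separated molecules, unless something else is named. In the calculation, going from the trifluoromethyl member to the cyanomethyl member raises the barrier in electronic energy above the separated molecules at ωB97M-V/def2-TZVP//B3LYP-D3(BJ)/def2-SVP in the gas phase by 4.6 kcal/mol, from 19.8 kcal/mol to 24.4 kcal/mol.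

Where in the two transition states has a sceptic to look? By bond order is meant the Wiberg bond order in the IAO basis, by charge the IAO charge, at B3LYP-D3(BJ)/def2-SVP. How far along the path do the two saddle points stand? The transition state is early in both members. And what of the two new bonds, C4-C6 and O7-C3? At the transition state of the trifluoromethyl member, O7-C3 and C4-C6 are about equally far along. The check has to cover both members. The two members are about the same in the mean share of their change in bond order that the two forming bonds have made, the charge on C4, the charge on O7 and the synchronicity, all at the transition state.

Now the atom that carries the group. At C6, the charge on C6 at the transition state of the cyanomethyl member, -0.09 e, is more positive than that at the transition state of the trifluoromethyl member, -0.18 e. Then the alkyne carbon that takes the oxygen: at C3, the charge on C3 at the transition state of the trifluoromethyl member, -0.06 e, is more positive than that at the transition state of the cyanomethyl member, -0.11 e.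

Where does the step end? The product in both members holds a ring of five atoms, C4, S5, O7, C3 and C6, and C4-S5 drops to a single bond while C3-C6 drops from a triple to a double bond. By the calculation, the reaction energy in electronic energy between the separate, relaxed molecules of the two sides at ωB97M-V/def2-TZVP//B3LYP-D3(BJ)/def2-SVP in the gas phase for the cyanomethyl member, -54.5 kcal/mol, is higher than that for the trifluoromethyl member, -60.2 kcal/mol.

A sceptic also asks how far the effect hangs on the level. The barrier in electronic energy above the separated molecules at B3LYP-D3(BJ)/def2-SVP in the gas phase for the trifluoromethyl member, 8.7 kcal/mol, is lower than that for the cyanomethyl member, 13.1 kcal/mol.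

Does the charge on C3 go along with the barrier in this pair? In this pair the lower barrier in electronic energy above the separated molecules at ωB97M-V/def2-TZVP//B3LYP-D3(BJ)/def2-SVP in the gas phase goes with the less negative charge on C3 at the transition state.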